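`N#Cc1cccc([CH2:9][c:7]2[n:3][o:6][c:8](=O)[o:1]2)c1>>N#Cc1cccc([CH2:9][N:3]=[C:7]=[O:1])c1.O=[C:8]=[O:6]`

`CCC(=O)[CH2:9][c:7]1[n:3][o:6][c:8](=O)[o:1]1>>CCC(=O)[CH2:9][N:3]=[C:7]=[O:1].O=[C:8]=[O:6]`

One class holds both reactions shown: taken from left to right as drawn, either one is a loss of carbon dioxide from a dioxazolone to an isocyanate (the Lossen type).

In the 3-cyanophenyl member and the propanoyl member alike, the left-hand side is one molecule built on a five-membered ring of C7, N3, O6, C8 and O1, in which C8 carries an unlabelled carbonyl oxygen and C7 carries the methylene carbon C9. The right-hand side of each reaction is two molecules. One is carbon dioxide, made up of C8, O6 and the unlabelled oxygen. The other is an isocyanate with the chain C9, N3, C7, O1, and no ring of C7, N3, O6, C8 and O1 remains on that side. One bond forms and three break, in both members. C9-N3 forms, a bond that the left-hand side lacks. C9-C7 breaks, N3-O6 breaks and C8-O1 breaks. C7-O1 rises to a double bond, and O6-C8 rises to a double bond. The one group that is changed stands on C9. In the 3-cyanophenyl member C9 bears a 3-cyanophenyl group; in the propanoyl member C9 bears a propanoyl group, bonded through its carbonyl carbon. C9 is itself an atom whose bonds change, and the group sits directly on it on both sides: on the left-hand side C9 links the group to C7 of the ring, on the right-hand side to N3 of the isocyanate. The cyano group stands further off, at the meta position of the benzene ring. Carbon dioxide carries neither group.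

What is compared throughout is the reaction energy at B3LYP-D3(BJ)/def2-SVP in the gas phase; neither kind of energy has structures of its own: structures and harmonic frequencies are those of B3LYP-D3(BJ)/def2-SVP; lower means more negative or less positive, and a lower member is named only where the two differ by more than 1.0 kcal/mol; one definition serves both members: right-hand side less left-hand side, taken between the separate, relaxed molecules of the two sides; in the free energies the temperature is 298.15 K and each molecule is an ideal gas at 1 atm; where one molecule becomes two, vibration is traded for the free motion of a further molecule, and the entropy so gained puts the reaction energy in free energy below the electronic one.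

For the reaction energy in electronic energy the calculation returns -39.3 kcal/mol for the 3-cyanophenyl member and -41.7 kcal/mol for the propanoyl member, so that the propanoyl member lies 2.4 kcal/mol lower.

The reaction energies in free energy are -53.5 kcal/mol (the 3-cyanophenyl member) and -55.4 kcal/mol (the propanoyl member); the difference comes to 1.9 kcal/mol, and the lower value belongs to the propanoyl member.

On paper, the propanoyl member's reaction forwards and the 3-cyanophenyl member's backwards add up to an exchange, whose energy is the propanoyl member's reaction energy less the 3-cyanophenyl member's.

Between electronic energy and free energy the shifts in reaction energy are -14.2 kcal/mol for the 3-cyanophenyl member, -13.7 kcal/mol for the propanoyl member; that takes the difference from -2.4 kcal/mol to -1.9 kcal/mol: a change of 0.5 kcal/mol.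

For this class the count runs over 269 pairs, which draw on 190 reactions: the median shift of a reaction energy is 14.1 kcal/mol in size, the median change of a difference 0.3 kcal/mol; eight in ten differences change by 0.6 kcal/mol or less; 104 pairs can be ranked in electronic energy, and in free energy the ranking is unchanged in 93, reversed in none and lost, as too close, in 11; this pair was itself counted.

For a pair of the class that was not counted, carry the difference in electronic energy over unchanged; eight times out of ten the difference in free energy lies within 0.6 kcal/mol of that; of the 104 ranked pairs the ranking survives in 93; one reaction energy alone shifts by 14.1 kcal/mol in the median, at least double the 0.3 kcal/mol of a difference; agreement between the two settings is counted; the accuracy of the harmonic treatment is a separate matter.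

This pair's own difference changes by 0.5 kcal/mol between the two settings, within the rule's 0.6 kcal/mol; in electronic energy as in free energy, the lower reaction energy belongs to the propanoyl member.

How often such an estimate holds was counted on some computed cases of the class; for further cases it may hold less often.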